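How do the atoms of this small ring ether rearrange, and how far is the barrier of the step corrected?

Start with the drawing, `CO[CH2:3][C@H:1]1C[O:8]1>>C1[O+:8]=[C-:1]1.CO[CH3:3]`: a methoxy group sits on C3, and C3 is bonded to C1, which bears H1 and belongs to a three-membered ring with O8 and a methylene carbon.

This step is classed by the bonds that change in it: a carbon-hydrogen bond forms, a carbon-carbon bond breaks, a carbon-hydrogen bond breaks and a carbon-oxygen single bond becomes a double bond; the other members are steps that start from one molecule, taken from two public data sets and computed anew, that share this pattern.

For the class it counts which bonds change and which of them share an atom, nothing else in the molecule; no member has more than 10 non-hydrogen atoms.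

The reactant is one molecule, an ether with a small oxygen ring on its side chain, and C1 is its stereocentre as drawn. H1 changes its partner: the C1-H1 bond breaks and the C3-H1 bond forms. The C3-C1 bond breaks, which parts the carbon bearing the methoxy group from the ring, and two molecules result. C1-O8 rises to a double bond. One product is dimethyl ether, where C3 now bears three hydrogens. The other product is a three-membered ring in which C1 has no hydrogen left and bears a negative formal charge, and O8 bears a positive one. At the saddle point, three of the four named atoms form a ring and the fourth lies outside it.

In this class one molecule passes through the saddle point; its barriers here are measured from the minimum at the reactant end of the path, at B3LYP-D3(BJ)/def2-SVP, gas phase, on that level's own geometries and harmonic frequencies.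

No vibration is ever at rest; what all of them keep at absolute zero is the zero-point energy, and its change enters the barrier.

-4.0 kcal/mol: that is the correction of this step, whose barrier is 85.5 kcal/mol in electronic energy and 81.5 kcal/mol with zero-point energy.

In the 199 steps counted for this class the median correction is -4.3 kcal/mol, four in five from -5.3 kcal/mol to -3.2 kcal/mol; this step's correction lies inside that range.

Taking 4.3 kcal/mol off the electronic barrier of each of these steps gave the one with zero-point energy to within 1.1 kcal/mol in at least four cases in five: the margin to keep.

Here: 85.5 kcal/mol less 4.3 kcal/mol leaves 81.2 kcal/mol, against 81.5 kcal/mol computed: 0.3 kcal/mol apart, inside the margin. B3LYP-D3(BJ)/def2-SVP puts this step's electronic barrier too low: on the same geometries ωB97M-V/def2-TZVP gives 92.5 kcal/mol.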